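`N#CC[C:2]#[N+:9][S-:6].CC[CH:1]=[C:4](C)C>>CC[C@@H:1]1[C:2](CC#N)=[N:9][S:6][C:4]1(C)C`

`[CH:2]#[N+:9][S-:6].CC[CH:1]=[C:4](C)C>>CC[C@H:1]1[CH:2]=[N:9][S:6][C:4]1(C)C`

The pair shown is made of two reactions of a single class: from left to right as drawn, a 1,3-dipolar cycloaddition of a nitrile sulfide to an alkene each time.

Both members have the same alkene on the left-hand side: its double bond joins C1, which bears an ethyl group and a hydrogen atom, to C4, which bears two methyl groups. Beside the alkene stands a nitrile sulfide, a chain of C2, N9 and S6 in which C2 is triply bonded to N9, with a formal positive charge on N9 and a formal negative charge on S6. The right-hand side of each reaction is one uncharged molecule, with a ring closed through C1, C2, N9, S6 and C4. Two bonds form, C2-C1 and S6-C4, and the right-hand side has both of them where the left-hand side has neither. C1-C4 drops to a single bond. C2-N9 is drawn triple on the left-hand side and double on the right-hand side. No pair of bonded atoms is parted outright. The one changed group stands on C2: the cyanomethyl member carries a cyanomethyl group there and the hydrogen member a hydrogen atom. C2 is itself an atom whose bonds change, so on both sides of each reaction the group sits directly on such an atom, bonded to the nitrile carbon on the left-hand side and to the ring carbon on the right-hand side.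

The same structures, optimised at B3LYP-D3(BJ)/def2-SVP, are used for both kinds of energy, and the harmonic frequencies come from that level; which member has the lower, that is the more negative, reaction energy is said only for differences above 1.0 kcal/mol; either member's reaction energy is a difference between the separate, relaxed molecules of the two sides: right-hand side less left-hand side; neither the level nor the medium changes: each number is a reaction energy at B3LYP-D3(BJ)/def2-SVP in the gas phase; in the free energies the temperature is 298.15 K and each molecule is an ideal gas at 1 atm; where two molecules become one, the free motion of two is traded for vibration in one, and the entropy so lost puts the reaction energy in free energy above the electronic one.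

In electronic energy the cyanomethyl member shows a reaction energy of -50.4 kcal/mol, the hydrogen member one of -45.0 kcal/mol; the difference comes to 5.4 kcal/mol, and the lower value belongs to the cyanomethyl member.

The reaction energies in free energy are -31.0 kcal/mol (the cyanomethyl member) and -27.3 kcal/mol (the hydrogen member): the cyanomethyl member is lower in reaction energy by 3.7 kcal/mol.

The hydrogen member's reaction energy less the cyanomethyl member's equals the energy of an exchange on paper, in which the hydrogen member's reaction runs forwards and the cyanomethyl member's backwards.

Between electronic energy and free energy the shifts in reaction energy are +19.4 kcal/mol for the cyanomethyl member, +17.7 kcal/mol for the hydrogen member; with its sign, the difference is +5.4 kcal/mol before and +3.7 kcal/mol after the change, 1.7 kcal/mol apart.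

For 1,131 pairs from 621 reactions of the class, by size, reaction energies shift by 17.4 kcal/mol in the median and differences change by 0.7 kcal/mol; eight in ten differences change by no more than 1.4 kcal/mol; of 879 pairs with a lower member in electronic energy, that member is still the lower in free energy in 802, the other one in none, and the call is too close in 77; this pair is part of that count.

For a pair of the class that was not counted, the difference in free energy can be put equal to the one in electronic energy, a rule that is off by 1.4 kcal/mol or less eight times out of ten; of the 879 ranked pairs the ranking survives in 802; single reaction energies are shifted at least twice as much, 17.4 kcal/mol against 0.7 kcal/mol in the median; the counts compare one setting with the other and give no verdict on the harmonic treatment.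

In this pair the difference changes by 1.7 kcal/mol, outside the rule's 1.4 kcal/mol; and the cyanomethyl member keeps the lower reaction energy from electronic energy to free energy.

How often such an estimate holds was counted on some computed cases of the class; for further cases it may hold less often.

B3LYP-D3(BJ)/def2-SVP puts the electronic reaction energies too high: on the same geometries ωB97M-V/def2-TZVP gives -58.5 kcal/mol for the cyanomethyl member and -52.3 kcal/mol for the hydrogen member.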